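`[C@@H:1]1(C(N(Cc2ccccc2)CCC1)=O)[C@@H:8]([O:2][C:9](=[O:3])C)CCC(C)C`

Question: how high is the barrier of this step, and how long are O3-H1 and C1-H1 at its transition state?

The forecaster saw the structures, the bonds that change, the level and the medium, and it saw no number from the calculation. The reaction as drawn is `[C@@H:1]1(C(N(Cc2ccccc2)CCC1)=O)[C@@H:8]([O:2][C:9](=[O:3])C)CCC(C)C>>[O:2]=[C:9](C)[OH:3].[C:1]1(/C(=O)N(CCC1)Cc1ccccc1)=[CH:8]\CCC(C)C`. In kind, the step is a loss of acetic acid from an acetate. In the reactant, C8 bears O2 of the acetate and an alkyl chain. C1 is a ring carbon that bears H1 and is bonded to C8 and to the ring's carbonyl carbon. Between the two sides O3-H1 forms, while O2-C8 and C1-H1 break. C9-O3 becomes single, C9-O2 rises to a double bond, and C8-C1 turns into a double bond.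

The forecaster reasoned that O3 would take H1 from C1 in one cyclic transition state. It argued that C8 should support developing positive charge and that this should lower the barrier. The forecaster thought that the carbonyl next to C1 should make H1 more acidic. It also expected that carbonyl to conjugate with the forming alkene. Against that, the forecaster judged that the same carbonyl should mildly disfavour positive charge at C8. It concluded that the barrier should lie below that of a plain secondary ester pyrolysis.

For the geometry, the forecaster pictured H1 in flight between C1 and O3. It reasoned that C1 should be a fairly good carbon acid. It also expected O3 to become quite basic as the leaving group departs. The forecaster concluded that transfer of H1 should be advanced at the transition state.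

Now the calculated answer. Both energies and geometries are those of the neural network potential OrbMol v2. The potential was built to copy ωB97M-V in def2-TZVPD. Electronic energies were corrected by a small network trained on related steps at the potential's target DFT level. Counting starts at the reactant-side minimum, in gas-phase electronic energy. The step has a barrier that comes to 44.2 kcal/mol, and the blind forecast of 41.0 kcal/mol for the barrier proved 3.2 kcal/mol too low. The same step comes with an energy of reaction of 1.7 kcal/mol from the first minimum to the last, where the products lie together as one complex. The barrier rests on a single starting conformer.

Turning to the bonds, bond orders are Wiberg values, taken from GFN2-xTB. The carbon-oxygen bond at C8 comes first in this answer. The reactant has an O2-C8 separation of 1.45 Å at the path's start. The transition state shows O2-C8 at 1.92 Å at the transition state and a bond order of 0.39 for O2-C8. Among the heavy atoms of the reacting ring, the same structure has a bond order of 1.41 for C9-O3, a bond order of 1.48 for C9-O2 and a bond order of 1.28 for C8-C1.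

On to the carbon side of H1. The reactant has C1-H1 measuring 1.10 Å at the reactant end. The transition state has C1-H1 at 1.34 Å in the transition state, and the forecast of 1.34 Å for C1-H1 came out right to the printed digit. This bond shows a bond order of 0.41 for C1-H1.

The oxygen side remains. Acetic acid in the product has O3-H1 of length 0.99 Å at the path's end. At the transition state the computation gives a bond order of 0.38 for O3-H1 at the saddle point. The same structure shows O3-H1 at 1.27 Å in the transition state, and the guess of 1.27 Å for O3-H1 came out right to the printed digit. Zero-point energy is missing from the electronic energies, while a hydrogen moves in this step. The drawing leaves out a hydrogen bond from the former H1 to a carbonyl oxygen, present at the end.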